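Of the two alkene carbons in `[N-:3]=[N+:1]=[O:2].C=CC(=O)OC[CH:6]=[CH2:5]>>C=CC(=O)OC[C@H:6]1[O:2][N:1]=[N:3][CH2:5]1`, C5 is a methylene end, while C6 bears one hydrogen and a methylene group whose oxygen belongs to an acrylate ester. As drawn, from left to right, this step is a 1,3-dipolar cycloaddition of nitrous oxide to an alkene. The left side holds two molecules. Nitrous oxide is drawn as a chain of three atoms: N3 at one end carries the formal negative charge, N1 in the centre carries the formal positive charge, and O2 stands at the other end, with a double bond from N1 to each neighbour. Its partner is allyl acrylate, whose allyl part supplies C5 and C6. The right side is one molecule, a five-membered ring made up of O2, N1, N3, C5 and C6, with a double bond between N1 and N3 and no formal charges. Two bonds are new on the product side, O2-C6 and N3-C5, and none is gone outright. O2-N1 drops to a single bond, and C6-C5 drops to a single bond. In the ring, C6 is a stereocentre bearing its hydrogen and the methylene group of the ester side chain, and C5 is a methylene group bound to N3. The energies are electronic, in the gas phase; each reaction energy is taken between the separate, relaxed molecules of the two sides; the two levels differ in how the energy is computed, not in the structures: the geometries are those of B3LYP-D3(BJ)/def2-SVP. At M06-2X/def2-TZVP this step's reaction energy is -11.0 kcal/mol; at ωB97M-V/def2-TZVP it is -12.9 kcal/mol; the shift is -1.9 kcal/mol. Among the 284 steps counted for this class, the shift has its median at -2.3 kcal/mol; -2.9 kcal/mol to -1.8 kcal/mol holds eight of ten; this step, one of those counted, lies inside that span. Given a further step of the class, the estimate of the reaction energy at ωB97M-V/def2-TZVP is the value at M06-2X/def2-TZVP less 2.3 kcal/mol, give or take 0.6 kcal/mol, that span's farthest reach from its median; it is the shift's spread that the margin measures: how near either level comes to the true value is another matter. Worked on this step, -11.0 kcal/mol less 2.3 kcal/mol makes -13.3 kcal/mol; the calculation at ωB97M-V/def2-TZVP has -12.9 kcal/mol, a gap of 0.4 kcal/mol, inside the margin; the rule aside, 1.9 kcal/mol separates the value at M06-2X/def2-TZVP from the value at ωB97M-V/def2-TZVP.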